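`F[Si:2](F)(F)[CH2:3]/[CH:5]=[CH:7]/c1cccnc1>>F[Si:2](F)(F)[C@@H:7](c1cccnc1)[CH:5]=[CH2:3]`

`F[Si:2](F)(F)[CH2:3]/[CH:5]=[CH:7]/C1CCC1>>F[Si:2](F)(F)[C@H:7](C1CCC1)[CH:5]=[CH2:3]`

Taken from left to right as drawn, the one reaction is a 1,3-silyl shift of an allylsilane and so is the other.

A single group separates the two drawings: the 3-pyridyl member has a 3-pyridyl ring where the cyclobutyl member has a cyclobutyl ring. On the left-hand side of each reaction, the trifluorosilyl silicon Si2 is bonded to the methylene carbon C3; C3 is joined by a single bond to C5, and C5 by a double bond to C7. On the right-hand side of each, Si2 is bonded to C7, and C3 is the terminal methylene carbon of a vinyl group whose other carbon is C5. The bond Si2-C7 is new on the right-hand side, and Si2-C3 is gone. C3-C5 rises to a double bond, and C5-C7 drops to a single bond. On the right-hand side, C7 is a stereocentre, drawn with a defined configuration and bearing silicon, C5, hydrogen and the ring. In each member the changed group stands directly on C7, an atom whose bonds change: an alkene carbon on the left-hand side, the carbon bearing Si2 on the right-hand side.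

Two reaction energies within 1.0 kcal/mol of each other are too close to call; otherwise the more negative one is named as the lower; what is compared throughout is the reaction energy at B3LYP-D3(BJ)/def2-SVP in the gas phase; the four numbers rest on the structures optimised at B3LYP-D3(BJ)/def2-SVP, on which the harmonic frequencies are computed at the same level; both reaction energies are defined alike: the difference between the reactant and the product, each at its lowest located minimum, with the left-hand side subtracted; each free energy is that of ideal gases at 1 atm and 298.15 K.

In electronic energy, 6.0 kcal/mol is computed as the reaction energy of the 3-pyridyl member, 1.8 kcal/mol as that of the cyclobutyl member; the cyclobutyl member's reaction energy is the lower of the two, by 4.2 kcal/mol.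

The reaction energies in free energy are 6.5 kcal/mol (the 3-pyridyl member) and 2.9 kcal/mol (the cyclobutyl member), so that the cyclobutyl member lies 3.6 kcal/mol lower.

Run the cyclobutyl member's reaction forwards and the 3-pyridyl member's backwards, on paper: the energy of that exchange is the cyclobutyl member's reaction energy less the 3-pyridyl member's.

The shifts from electronic energy to free energy are +0.5 kcal/mol (the 3-pyridyl member) and +1.1 kcal/mol (the cyclobutyl member); that takes the difference from -4.2 kcal/mol to -3.6 kcal/mol: a change of 0.6 kcal/mol.

For 241 pairs from 183 reactions of the class, a reaction energy shifts by 0.4 kcal/mol in the median, a difference by 0.4 kcal/mol (sizes only); eight in ten differences change by 0.9 kcal/mol at most; a lower member can be named in electronic energy in 133 pairs: in free energy the same member is lower in 111, the other in none, and the call is too close in 22; that count includes this pair.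

For one more pair from the class, take the difference in free energy to be its value in electronic energy: within 0.9 kcal/mol of that value eight times out of ten; of the 133 ranked pairs the ranking survives in 111; here the difference is no steadier than a single reaction energy, whose median shift is 0.4 kcal/mol against 0.4 kcal/mol; the accuracy of the harmonic treatment is not what these counts test.

This pair's own difference changes by 0.6 kcal/mol between the two settings, within the rule's 0.9 kcal/mol; the cyclobutyl member stays the lower member, in electronic energy and in free energy.

How often such an estimate holds was counted on some computed cases of the class; for further cases it may hold less often.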